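In `[N-:6]=[N+:7]=[O:8].C[C:9]#[C:4]c1cccc(F)c1>>C[c:9]1[o:8][n:7][n:6][c:4]1-c1cccc(F)c1`, the bonds to be made are O8-C9 and N6-C4, and no bond is drawn as broken.

The step drawn here, read from left to right, is a 1,3-dipolar cycloaddition of nitrous oxide to an alkyne.

What are the two molecules on the left? Nitrous oxide is a chain of three atoms, N6, N7 and O8, with N6 and O8 as its two ends. N6 bears the formal negative charge and N7 the formal positive one. The other molecule is an alkyne whose two triple-bonded carbons are C9 and C4.

What sits on those two carbons? C9 carries a methyl group. C4 carries a phenyl ring with one fluorine, placed meta to the alkyne.

Which end of the chain meets which carbon? The oxygen end is joined to the carbon with the methyl group, and the nitrogen end to the carbon with the fluorinated phenyl ring.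

What stands on the right? There is one molecule, with a ring of five atoms: O8, N7, N6, C4 and C9. It carries no formal charge.

What becomes of the multiple bonds of the left side? O8-N7 and N7-N6 are each drawn double in nitrous oxide, and C9-C4 is drawn triple in the alkyne. On the product side, each of these three is a bond of the ring.

Geometries, harmonic frequencies and energies are all computed at B3LYP-D3(BJ)/def2-SVP in the gas phase; in this class two molecules become one; the two reaction energies told here are taken between the separate, relaxed molecules of the two sides, as the product side's energy less the reactant side's.

The correction of this step is +3.5 kcal/mol: its reaction energy is -44.2 kcal/mol in electronic energy and -40.7 kcal/mol with zero-point energy.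

Every vibration keeps some energy even at absolute zero, its zero-point energy; two molecules end as one, so free motion has turned into further vibrations, and the product side holds more zero-point energy.

For the 22,029 computed steps of whatever class in which two molecules become one, the largest with 28 non-hydrogen atoms, the median correction is +4.5 kcal/mol, four in five from +3.4 kcal/mol to +5.6 kcal/mol; where no class is known, add 4.5 kcal/mol to the electronic reaction energy and keep a margin of 1.1 kcal/mol. That margin comes from the classes counted, most of them cycloadditions, and holds less often outside them.

Among 56 counted steps of this class the median correction is +3.5 kcal/mol; +3.2 kcal/mol to +3.9 kcal/mol holds four in five; the step told here stands inside that range.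

On a further step of the class the estimate of the reaction energy with zero-point energy is its electronic reaction energy plus 3.5 kcal/mol, give or take 0.4 kcal/mol, that range's farthest reach from its median; both margins are on the correction between the two kinds of energy, neither on the level's own error.

Here the rule by the count of molecules yields -39.7 kcal/mol and the calculation -40.7 kcal/mol: a gap of 1.0 kcal/mol, inside that rule's margin of 1.1 kcal/mol.

The class's rule on this step: -44.2 kcal/mol plus 3.5 kcal/mol gives -40.7 kcal/mol, which is the computed value to the tenth; here the class's rule comes nearer.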